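Straight from the drawing: `C[BH-:8](C)[O+:6]=[CH:5]Cc1ccc(Cl)cc1>>C[B:8](C)[O:6][CH2:5]Cc1ccc(Cl)cc1`. B8 carries two methyl groups and H8, and it is bound to O6; the formal minus charge sits on this boron. O6 bears the formal plus charge and is drawn double-bonded to C5. C5 carries one hydrogen of its own and a methylene group, and that methylene group is attached directly to a benzene ring. The ring has a chlorine para to the methylene group. The reactant is one molecule: dimethylborane, bound through its boron to the oxygen of para-chlorophenylacetaldehyde.

H8 moves from boron to carbon, all within this molecule: B8-H8 breaks and H8-C5 forms. In the same step, C5-O6 drops to a single bond. In the product the formal charges are gone. B8 now bears its two methyl groups and O6, with a hydrogen no longer on it, and C5 is now a methylene carbon bearing two hydrogens.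

The numbers of 44 reactions of our own computing, each, as drawn, a hydride shift from boron to carbon in the Lewis adduct of a borane and a carbonyl compound, stand together on a card (a summary in numbers, counted over reactions of one class) of this reaction's class; they all start from the adduct of an aldehyde whose formyl group stands on a CH2 group, and borane or dimethylborane, and have their barrier counted from that adduct, not from the free reactants. All energies here are electronic, at ωB97M-V/def2-TZVP//B3LYP-D3(BJ)/def2-SVP in the gas phase, and a barrier is measured from the minimum at the reactant end of the path. Eight of ten barriers of the card lie between 9.7 kcal/mol and 14.0 kcal/mol; the median is 12.6 kcal/mol. The card's test on itself: each member is left out in turn and given the median of the others; the mean absolute error is 1.6 kcal/mol, and 73% of the estimates lie within two kcal/mol. Left out in its turn, this reaction is given 12.6 kcal/mol. This reaction's own calculation finds a barrier of 9.9 kcal/mol. This reaction's barrier falls inside the span of eight of ten of the card's barriers. The estimate missed by 2.7 kcal/mol, too high; that is larger than the card's mean error of 1.6 kcal/mol. At the saddle point, for H8-C5 eight of ten of the card's reactions have 1.92 Å to 2.12 Å, the card estimates 2.05 Å, and the calculation gives 1.92 Å; for B8-H8 eight of ten of the card's reactions have 1.24 Å to 1.26 Å, the card estimates 1.25 Å, and the calculation gives 1.25 Å.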